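Which groups sit on the reacting atoms of `CCOC(=O)[c:5]1[n:4][n:9][cH:3][n:2][n:10]1.[CH:8]#[CH:1]>>CCOC(=O)[C@@:5]12[N:4]=[N:9][C@@H:3]([N:2]=[N:10]1)[CH:1]=[CH:8]2`? C5 bears the ester group and C3 bears a hydrogen. Both carbons stand between two ring nitrogens, with N4 and N10 beside C5 and with N9 and N2 beside C3. The alkyne carbons C8 and C1 each bear only a hydrogen.

What happens to these atoms? The step drawn here, read from left to right, is a Diels-Alder reaction of an azine with an alkyne. Two bonds form, C5-C8 and C3-C1, and N4-N9 and N10-N2 each rise to a double bond. C8-C1 is drawn double in the product.

What would one expect of the energies from the structures alone? The forecaster reasoned that the ester group would pull density from the ring and ease the approach of the alkyne. It reasoned that acetylene would be an unactivated, rigid partner that must pay to bend. It expected a barrier held up by that cost and trimmed by the ester. The forecaster reasoned that two strong new sigma bonds would replace a weakly stabilised ring system and one alkyne pi bond. It expected the bicyclic adduct to lie clearly below the separated molecules.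

How high is the climb? Unless something else is named, barriers are counted from the separated molecules and given in electronic energy, in the gas phase, at ωB97M-V/def2-TZVP//B3LYP-D3(BJ)/def2-SVP. The calculation finds a barrier of 14.3 kcal/mol above the separated molecules, in electronic energy at ωB97M-V/def2-TZVP//B3LYP-D3(BJ)/def2-SVP in the gas phase. The blind forecast of 22.0 kcal/mol for the barrier in electronic energy above the separated molecules at ωB97M-V/def2-TZVP//B3LYP-D3(BJ)/def2-SVP in the gas phase was 7.7 kcal/mol too high.

Does that number change with the kind of energy? Zero-point energy comes first, with a barrier of 15.6 kcal/mol above the separated molecules, in electronic energy with zero-point energy at ωB97M-V/def2-TZVP//B3LYP-D3(BJ)/def2-SVP in the gas phase. Enthalpy brings a barrier of 14.4 kcal/mol above the separated molecules, in enthalpy at ωB97M-V/def2-TZVP//B3LYP-D3(BJ)/def2-SVP in the gas phase. Free energy then gives a barrier of 26.9 kcal/mol above the separated molecules, in free energy (harmonic, 1 atm) at ωB97M-V/def2-TZVP//B3LYP-D3(BJ)/def2-SVP in the gas phase. The treatment of low modes after Grimme gives each vibration an entropy between that of a harmonic oscillator and that of a free rotor, closer to the rotor the softer the vibration, while zero-point energy and enthalpy stay harmonic. That treatment yields a barrier of 26.7 kcal/mol above the separated molecules, in free energy (low modes after Grimme, 1 atm) at ωB97M-V/def2-TZVP//B3LYP-D3(BJ)/def2-SVP in the gas phase. The other standard state comes with a barrier of 25.0 kcal/mol above the separated molecules, in free energy (harmonic, 1 M) at ωB97M-V/def2-TZVP//B3LYP-D3(BJ)/def2-SVP in the gas phase and, for the low-mode treatment, a barrier of 24.8 kcal/mol above the separated molecules, in free energy (low modes after Grimme, 1 M) at ωB97M-V/def2-TZVP//B3LYP-D3(BJ)/def2-SVP in the gas phase.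

From where is the climb counted? The two partners also form a complex at the reactant end of the path, and from that minimum the saddle point stands at a barrier of 19.3 kcal/mol above the complex of the two partners, in electronic energy at ωB97M-V/def2-TZVP//B3LYP-D3(BJ)/def2-SVP in the gas phase. The same start yields a barrier of 22.3 kcal/mol above the complex of the two partners, in free energy (harmonic, 1 atm) at ωB97M-V/def2-TZVP//B3LYP-D3(BJ)/def2-SVP in the gas phase. Counted from the complex of the two partners the barrier in electronic energy at B3LYP-D3(BJ)/def2-SVP in the gas phase is 6.4 kcal/mol higher than counted from the separated molecules. Keep basis-set superposition in mind: with a double-zeta basis, partners that sit close use each other's basis functions, so the complex and the saddle point both come out a few kcal/mol too low relative to the separated molecules.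

Where does the step lead? The path ends with a reaction energy of -40.6 kcal/mol between the minima at the two ends of the path, in electronic energy at ωB97M-V/def2-TZVP//B3LYP-D3(BJ)/def2-SVP in the gas phase. The same path shows a reaction energy of -40.1 kcal/mol between the minima at the two ends of the path, in electronic energy at B3LYP-D3(BJ)/def2-SVP in the gas phase. The two sides have a reaction energy of -45.5 kcal/mol between the separate, relaxed molecules of the two sides, in electronic energy at ωB97M-V/def2-TZVP//B3LYP-D3(BJ)/def2-SVP in the gas phase. The blind forecast of -31.0 kcal/mol for the reaction energy in electronic energy between the separate, relaxed molecules of the two sides at ωB97M-V/def2-TZVP//B3LYP-D3(BJ)/def2-SVP in the gas phase was 14.5 kcal/mol too high.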